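Note to self, read the drawing: `CC(C)(c1ccc(-c2[nH]c3c(c(ccc3)N3CCN(CC3)C[C:3]#[CH:6])n2)cc1)C.c1c([N:1]=[N+:8]=[N-:2])ccc(OC)c1>>c12c(cccc2[nH]c(n1)-c1ccc(C(C)(C)C)cc1)N1CCN(CC1)C[c:3]1[n:2][n:8][n:1](-c2ccc(OC)cc2)[cH:6]1`. On the alkyne, C6 carries a hydrogen and C3 carries a methylene group, and that methylene group is bonded to a nitrogen of the piperazine ring. The other nitrogen of that ring sits on the benzimidazole unit, which in turn bears a tert-butylphenyl group. On the azide, N1 is bonded to the anisyl ring, N8 is the central nitrogen and N2 is the terminal one. Read left to right, the step is a cycloaddition of an azide to a terminal alkyne that gives the 1,4-triazole. Two bonds form, C6-N1 and C3-N2. The product holds a five-membered triazole ring, with the anisyl group on one ring nitrogen and the methylene group on a ring carbon.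

Open questions. At the transition state, how long is each new bond, and which of the pair is shorter? What do C6-C3, N1-N8 and N8-N2, the bonds inside each partner, look like there? Which partner gives up electrons? What is the barrier, and what energy does the whole step carry? OrbMol v2 (a neural network potential) provided both energies and geometries. The potential aims to copy ωB97M-V/def2-TZVPD. Energies and geometries both include a correction from a small network trained on related steps at the potential's target DFT level.

Geometry of the transition state, then. C6-N1 in the transition state, 2.17 Å, is longer than C3-N2, 2.10 Å. For scale, the product has C6-N1 of length 1.35 Å at the end of the path and C3-N2 at 1.36 Å at the end of the path. Charges and Wiberg bond orders are from GFN2-xTB. At the transition state the two new bonds carry C6-N1 with a bond order of 0.24 at the transition state and C3-N2 with a bond order of 0.28. Inside the partners the same structure has C6-C3 with a bond order of 2.57, N1-N8 with a bond order of 1.44 and N8-N2 with a bond order of 2.05.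

And the charge between the partners? The substrate has given up electron density at the saddle point, and the anisyl azide has taken up electron density at the transition state.

Now the energies. Gas-phase electronic energy is meant, measured from the two partners' complex. The calculation gives a barrier that comes to 24.2 kcal/mol. The whole step carries a reaction energy of -68.2 kcal/mol, from one end of the path to the other. The barrier counts from one arrangement and conformer of the partners, and a lower one may exist.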